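The groups on and next to the reacting atoms can be read straight from the drawing: `CC(=O)[C:7](C)=[N+:6]=[N-:9].FC(F)(F)[C:5]#[CH:2]>>CC(=O)[C@:7]1(C)[N:6]=[N:9][CH:2]=[C:5]1C(F)(F)F`. The step drawn here, read from left to right, is a 1,3-dipolar cycloaddition of a diazo compound to an alkyne.

On the left stands a diazo compound whose carbon, C7, carries two groups, an acetyl group and a methyl group, and no hydrogen. C7 is double-bonded to N6, the middle nitrogen, which bears the formal plus charge. N6 is double-bonded in turn to N9, the end nitrogen, which bears the formal minus charge. The partner is a terminal alkyne, and its two triple-bonded carbons carry different things: C5 bears a trifluoromethyl group, and C2 bears a hydrogen.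

Two bonds form. C7-C5 joins the diazo carbon to the alkyne carbon with the trifluoromethyl group, and N9-C2 joins the end nitrogen to the alkyne carbon with the hydrogen. C7-N6 drops to a single bond. C5-C2, triple as drawn, drops to a double bond. The acetyl group and the methyl group take no part in these changes as drawn: both stand on C7 on each side of the arrow. At the saddle point, where the acetyl group's carbonyl is s-trans to the C7-N6 bond, the reacting atoms C7, N6, N9, C2 and C5 form a ring of five atoms.

The product is a neutral ring of five atoms, held by the new bonds C7-C5 and N9-C2. C7 now bears the acetyl group, the methyl group, N6 and C5, all by single bonds, and is drawn as a stereocentre, while C2 and C5 keep their hydrogen and trifluoromethyl group on a ring double bond.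

Geometries from B3LYP-D3(BJ)/def2-SVP; on them electronic energies in the gas phase, barriers from the separated molecules. This step's barrier is 17.2 kcal/mol at B3LYP/def2-SVP and 9.0 kcal/mol at B3LYP-D3(BJ)/def2-SVP: it moves by -8.2 kcal/mol. The 226 steps of its class computed alike show -7.9 kcal/mol in the median for that change, eight of ten between -9.7 kcal/mol and -6.2 kcal/mol: this step lies inside that span. Add the class's median to a barrier at B3LYP/def2-SVP: in eight of ten or more of these steps the sum lay within 1.8 kcal/mol of the barrier at B3LYP-D3(BJ)/def2-SVP; on a next step of the class allow for as much. On this step itself 17.2 kcal/mol with the median added gives 9.3 kcal/mol, 0.3 kcal/mol from the 9.0 kcal/mol at B3LYP-D3(BJ)/def2-SVP: within that allowance.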